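What could the forecaster see? The structures, the list of bonds that change, the level and the medium. No number of the calculation. I hold myself to the same view for now.

I read the reaction: `N[C:5](=[O:6])[CH2:8][C@H]1CO1>>N[C-:5]=[O+:6][CH2:8][C@H]1CO1`. The reactant is `N[C:5](=[O:6])[CH2:8][C@H]1CO1`. C5 carries an amino group and the doubly bonded O6, and it is bonded to the methylene carbon C8. C8 carries the epoxide ring. In the product, `N[C-:5]=[O+:6][CH2:8][C@H]1CO1`, C8 is bonded to O6. So C5-C8 breaks. O6-C8 forms. C5, O6 and C8 make a ring of three atoms at the saddle point. The epoxide stands unchanged on both sides.

Now the forecaster's reasoning. The forecaster pictured a shift of a saturated carbon from the carbonyl carbon to the carbonyl oxygen. It reasoned that the epoxide would be a spectator. It thought the amino group should steady the divalent carbon of the product. Even so, the forecaster argued that giving up the amide carbonyl would cost a great deal of energy. It expected the reverse reaction to keep a barrier of its own, and it expected the forward barrier to stand above the reaction energy by that amount. For the geometry, the forecaster reasoned that a step so costly should have a late transition state. It expected C8 to bridge the carbon-oxygen bond. The old bond to C5 should be much stretched, and the new bond to O6 should be largely made.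

Now the geometry of the calculation. The old bond shows a C5-C8 distance of 1.53 Å in the reactant as the data set optimised it. The new bond shows an O6-C8 distance of 1.44 Å in the product as the data set optimised it. The saddle point has O6-C8 at 1.85 Å and C5-C8 at 1.94 Å at the transition state.

How far has each bond come? I need a convention for that: by bond order is meant the Wiberg bond order in the IAO basis, by charge the IAO charge, at B3LYP-D3(BJ)/def2-SVP on the data set's geometries. The calculation gives a bond order of 0.43 for O6-C8 at the transition state and a bond order of 0.47 for C5-C8. The carbonyl bond shows a bond order of 1.39 for C5-O6. As shares of the change: O6-C8 has made 43% of its change in bond order, and C5-C8 has made 51% of its change in bond order. As one figure: the two forming and breaking bonds have made 47% of their change in bond order on average.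

I look at the charges too. The calculation gives a charge of 0.43 e on C5 in the reactant as the data set optimised it and a charge of 0.09 e on C5 at the transition state. For the migrating carbon it gives a charge of -0.30 e on C8 in the reactant as the data set optimised it and a charge of -0.08 e on C8 at the transition state.

Now the energies. The convention: the level is B97-D3/def2-mSVP in the gas phase and the energies are given in electronic energy, unless something else is named; a barrier is counted from the reactant as the data set optimised it. The energies at B97-D3/def2-mSVP are those of the data set of Grambow, Pattanaik and Green; the set checked that the motion of the imaginary mode fits the bonds that change and reports no path followed down from the saddle point; bond orders, charges and any energy named at B3LYP-D3(BJ)/def2-SVP are ours, on the data set's geometries. The calculation gives a reaction energy of 52.6 kcal/mol in electronic energy at B97-D3/def2-mSVP in the gas phase (between the two sides as the data set optimised them). For the climb it gives a barrier of 99.4 kcal/mol in electronic energy at B97-D3/def2-mSVP in the gas phase (above the reactant as the data set optimised it). For the way back it gives a reverse barrier of 46.8 kcal/mol in electronic energy at B97-D3/def2-mSVP in the gas phase (above the product as the data set optimised it).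

Guess by guess, then. On the new bond: the blind forecast of 1.90 Å for O6-C8 at the transition state came out 0.05 Å too long, which counts as a hit. On the old bond: the forecast of 2.10 Å for C5-C8 came out 0.16 Å too long. On the place of the saddle point: the blind forecast that the transition state would be late does not hold: this is a central transition state. On the height: the blind forecast of 82.0 kcal/mol for the barrier in electronic energy at B97-D3/def2-mSVP in the gas phase (above the reactant as the data set optimised it) came out 17.4 kcal/mol too low.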